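Read the two sides of `Fc1cc(F)cc([C:4]#[N+:10][N-:8][C:7]2=[C:9]([CH3:1])CCC2)c1>>Fc1cc(F)cc(/[CH:4]=[N:10]/[N:8]=[C:7]2/CCC[C:9]2=[CH2:1])c1` from the atoms that react. C4 carries a phenyl ring with two fluorine atoms and is triply bonded to N10, which bears the positive charge. N8 bears the negative charge and is bonded to C7. C7 is double-bonded to C9, and C9 carries a methyl group whose carbon is C1. C7 and C9 both belong to a carbocycle. That carbocycle has five ring atoms.

What must change between the two drawings? H1 stands on C1 on the left and on C4 on the right, so the H1-C1 bond breaks and the H1-C4 bond forms. C1-C9 rises to a double bond. C7-N8 rises to a double bond. C9-C7 drops to a single bond. The link between N10 and C4 is drawn double on the right.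

The step drawn here, read from left to right, is a [1,6] shift of hydrogen from a methyl group, cis to the dipole on the far carbon of the vinyl group, to the nitrile carbon of an N-vinyl nitrile imine, giving an azine. This shift is one of two rival steps of this nitrile imine, and this calculation does not show it to beat the other, ring closure to a 4H-pyrazole.

How high is the saddle point of this step, and is that height one number or several? Unless the sentence names something else, read every energy as electronic energy at ωB97M-V/def2-TZVP on geometries from B3LYP-D3(BJ)/def2-SVP in the gas phase and every barrier as measured from the reactant at its lowest located minimum. On that convention, the calculation assigns the step a barrier of 25.8 kcal/mol at ωB97M-V/def2-TZVP//B3LYP-D3(BJ)/def2-SVP in the gas phase, in electronic energy, above the reactant at its lowest located minimum.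

What happens once zero-point energy enters the count? The step now has a barrier of 23.3 kcal/mol at ωB97M-V/def2-TZVP//B3LYP-D3(BJ)/def2-SVP in the gas phase, in electronic energy with zero-point energy, above the reactant at its lowest located minimum.

And the enthalpy? Here the step has a barrier of 22.2 kcal/mol at ωB97M-V/def2-TZVP//B3LYP-D3(BJ)/def2-SVP in the gas phase, in enthalpy, above the reactant at its lowest located minimum.

Where does free energy place the saddle point? The computed value is a barrier of 25.9 kcal/mol at ωB97M-V/def2-TZVP//B3LYP-D3(BJ)/def2-SVP in the gas phase, in free energy (harmonic, 1 atm), above the reactant at its lowest located minimum. Does the treatment of the low modes change that figure? The alternative treatment gives a barrier of 25.0 kcal/mol at ωB97M-V/def2-TZVP//B3LYP-D3(BJ)/def2-SVP in the gas phase, in free energy (low modes after Grimme, 1 atm), above the reactant at its lowest located minimum.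

One choice remains within free energy. The standard state of a free energy is the reference condition at which each species is counted, a fixed pressure for a gas and a fixed concentration for a dissolved species. On the concentration scale, the harmonic treatment gives a barrier of 25.9 kcal/mol at ωB97M-V/def2-TZVP//B3LYP-D3(BJ)/def2-SVP in the gas phase, in free energy (harmonic, 1 M), above the reactant at its lowest located minimum. The low-mode treatment gives a barrier of 25.0 kcal/mol at ωB97M-V/def2-TZVP//B3LYP-D3(BJ)/def2-SVP in the gas phase, in free energy (low modes after Grimme, 1 M), above the reactant at its lowest located minimum.

From where is the barrier counted? Only one molecule reacts here, so there are no partners to separate. Every figure so far uses the zero named in the convention above. The path also has a minimum at its reactant end, and that point is a starting point of its own. Counted from there, the step has a barrier of 23.5 kcal/mol at ωB97M-V/def2-TZVP//B3LYP-D3(BJ)/def2-SVP in the gas phase, in electronic energy, above the minimum at the reactant end of the path.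

Where does the step lead? The path ends at the azine on the right of the drawing.

The step has a reaction energy of -31.7 kcal/mol at ωB97M-V/def2-TZVP//B3LYP-D3(BJ)/def2-SVP in the gas phase, in electronic energy, between the minima at the two ends of the path.

It also has a reaction energy of -24.4 kcal/mol at B3LYP-D3(BJ)/def2-SVP in the gas phase, in electronic energy, between the minima at the two ends of the path.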